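Start with the groups that sit at the reacting atoms, and read them off this reaction: `C[c:4]1[n:9][cH:6][cH:8][n:7][n:1]1.CS/[CH:3]=[CH:2]/C>>CS[C@@H:3]1[C@@H:8]2[CH:6]=[N:9][C@@:4](C)([N:1]=[N:7]2)[C@H:2]1C`. The step drawn here, read from left to right, is a Diels-Alder reaction of an azine with an alkene.

What is the azine? It is `C[c:4]1[n:9][cH:6][cH:8][n:7][n:1]1`, a six-membered ring with three nitrogen atoms and three carbon atoms. N1 and N7 are bonded to each other, and N9 lies between C4 and C6. C4 carries a methyl group and has N1 and N9 as its ring neighbours. C8 carries a hydrogen and has N7 and C6 as its ring neighbours. C6 carries a hydrogen too. And the alkene? It is `C/[CH:2]=[CH:3]/SC`, with a double bond between C2 and C3. C2 carries a methyl group and a hydrogen, C3 a methylthio group and a hydrogen, and the two groups stand trans across the double bond.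

Which atoms meet? C4 and C8 lie across the ring from each other, and they are the two azine atoms that take up the alkene. C4-C2 forms, joining the two methyl-bearing carbons. C8-C3 forms, joining the ring carbon with its hydrogen to the carbon with the methylthio group. That makes two new bonds, and no bond breaks as drawn.

What happens to the bonds between these atoms? C2-C3 drops to a single bond. In the azine ring, C4-N1, N7-C8, C4-N9 and C6-C8 each drop to a single bond, while N1-N7 and N9-C6 each rise to a double bond.

The product is `CS[C@@H:3]1[C@@H:8]2[CH:6]=[N:9][C@@:4](C)([N:1]=[N:7]2)[C@H:2]1C`, a bicycle with C4 and C8 as its bridgeheads. Three bridges of two atoms link them: N1-N7, N9-C6 and C2-C3.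

Counted from the separated molecules: electronic energies, gas phase, geometries from B3LYP-D3(BJ)/def2-SVP throughout. 23.2 kcal/mol at M06-2X/def2-TZVP, 22.8 kcal/mol at ωB97M-V/def2-TZVP: this step's barrier moves by -0.4 kcal/mol between the two. That move has a median of +0.3 kcal/mol in its class (221 steps computed alike) and runs from -0.1 kcal/mol to +0.6 kcal/mol in eight of ten: this step lies under the lower end of that span. The class's median move, +0.3 kcal/mol, is small: what counts on a next step of this class computed alike is the allowance: the barrier at M06-2X/def2-TZVP with the median added came within 0.4 kcal/mol of the barrier at ωB97M-V/def2-TZVP in eight of ten or more of these steps. For this step the sum is 23.5 kcal/mol and the barrier at ωB97M-V/def2-TZVP 22.8 kcal/mol: 0.7 kcal/mol apart, outside the allowance.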